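Notes for later, so I can rerun the reasoning from the drawing alone. The forecaster could see the structures, the bonds that change, the level and the medium; what it could not see was any number from the calculation. The step as drawn: `CN1[CH2:6][C:8](c2ccc(Cl)cc2)=[C:1](C)[CH2:5]1>>Cn1[cH:6][c:8](-c2ccc(Cl)cc2)[c:1](C)[cH:5]1.[H][H]`. As drawn, from left to right, this step is a loss of dihydrogen from a five-membered ring (a 1,4-elimination across the ring).

Reading the reactant: the ring holds the nitrogen, C6, C8, C1 and C5, five atoms in all. The nitrogen carries a methyl group, and C6 and C5 are the two saturated carbons bonded to it. C8 carries the chlorophenyl group, C1 carries a methyl group, and C8-C1 is the drawn double bond of the ring. H6 is bonded to C6 and H5 is bonded to C5. Two bonds break, H6-C6 and C5-H5, and one forms, H6-H5. Drawn with alternating double bonds, the product ring has C6-C8 and C1-C5 double and C8-C1 single, and a free dihydrogen molecule leaves.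

The forecaster pictured one cyclic event with both hydrogens leaving at once. It judged this costly, and it reasoned that both carbon-hydrogen bonds would have to stretch substantially before the new bond and the ring paid anything back. The ring substituents should do little to the barrier, and the nitrogen might ease it slightly. The forecaster assumed that the methyl on C1 and the aryl on C8 would add only a small asymmetry, so that the two breaking bonds should end up nearly equal in length. It argued that breaking and making would both stand near the middle of the path, and that the energy profile would be roughly balanced, which would make the transition state central.

Now the saddle point itself, which has a single imaginary frequency of 1627i cm-1. Start at C6, where the optimised structures have H6-C6 at 1.12 Å at the reactant end of the path and then H6-C6 at 1.50 Å at the transition state. The forecast of 1.43 Å for H6-C6 is 0.07 Å shorter than the calculated value and counts as a hit. Across the ring, the matching pair is C5-H5 at 1.12 Å at the reactant end of the path and then C5-H5 at 1.52 Å at the transition state. The forecast of 1.42 Å for C5-H5 is 0.10 Å shorter than the calculated value and counts as a hit. Between the two hydrogens the computed path runs through H6-H5 at 1.11 Å and ends with H6-H5 at 0.76 Å at the product end of the path.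

How far have the bonds come? Bond orders are Wiberg bond orders in the IAO basis and charges are IAO charges, at B3LYP-D3(BJ)/def2-SVP. The three bonds in play show H6-C6 with a bond order of 0.48 at the transition state, C5-H5 with a bond order of 0.47 and H6-H5 with a bond order of 0.40. Inside the ring the same structure has C6-C8 with a bond order of 1.17, C1-C5 with a bond order of 1.20 and C8-C1 with a bond order of 1.55. As progress, H6-C6 has made 47% of its change in bond order, and C5-H5 has made 49% of its change in bond order. H6-H5 has made 40% of its change in bond order. The three forming and breaking bonds have made 45% of their change in bond order on average. The blind forecast that the transition state would be central holds: this is a central transition state. At the transition state, C5-H5 and H6-C6 are about equally far along, and along the path C5-H5 and H6-C6 change together. The path has a single stage.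

The motion at the saddle point is worth keeping too. H6-H5 makes up 58% of the stretching of the three forming and breaking bonds in the imaginary mode. H6-C6 makes up 21% of the stretching of the three forming and breaking bonds in the imaginary mode. C5-H5 makes up 21% of the stretching of the three forming and breaking bonds in the imaginary mode.

Now the energies. Energies are given in electronic energy with zero-point energy at ωB97M-V/def2-TZVP//B3LYP-D3(BJ)/def2-SVP in the gas phase, unless something else is named, and a barrier is counted from the minimum at the reactant end of the path. Between the two ends of the step the calculation has a reaction energy of -0.3 kcal/mol in electronic energy with zero-point energy between the minima at the two ends of the path at ωB97M-V/def2-TZVP//B3LYP-D3(BJ)/def2-SVP in the gas phase. Last comes the climb. With the saddle point and the minima on both sides kept as optimised at B3LYP-D3(BJ)/def2-SVP, the barrier in electronic energy with zero-point energy above the minimum at the reactant end of the path in the gas phase comes to 41.1 kcal/mol at B3LYP-D3(BJ)/def2-SVP, 41.9 kcal/mol at B3LYP-D3(BJ)/def2-TZVP, 44.7 kcal/mol at M06-2X/6-311+G(d,p), 44.8 kcal/mol at ωB97X-D/def2-TZVP and 43.5 kcal/mol at ωB97M-V/def2-TZVP. The blind forecast of 42.0 kcal/mol for the barrier in electronic energy with zero-point energy above the minimum at the reactant end of the path at ωB97M-V/def2-TZVP//B3LYP-D3(BJ)/def2-SVP in the gas phase lies 1.5 kcal/mol under the calculated value and counts as a hit.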